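`c1c[n:4][c:3]([N:2]=[N+:8]=[N-:6])o1>>c1c[n:4]2[n:6][n:8][n:2][c:3]2o1`

`Fc1co[c:3]([N:2]=[N+:8]=[N-:6])[n:4]1>>Fc1co[c:3]2[n:2][n:8][n:6][n:4]12`

Read from left to right, both reactions drawn here are of one class: each is an azide-tetrazole ring closure.

The single change between the two structures is one substituent: the ring carbon bonded to N4 carries hydrogen in the hydrogen member and fluorine in the fluoro member. Each reactant is an oxazole with an azide group on C3, the ring carbon that lies between N4 and the ring oxygen. The azide chain runs from N2, bonded to C3, through N8 to the terminal N6. In both members the ring nitrogen N4 closes onto N6: N4-N6 forms, and that is the one new bond as drawn, with no bond broken. C3-N2 gains double-bond character, and C3-N4 drops to a single bond. The fluorine stands on no reacting atom; its carbon is next to N4, which gains a bond. Each product is a five-membered tetrazole ring fused to the oxazole ring, and the fluoro member's product keeps its fluorine.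

One set of geometries, from the gas phase, serves both media; a barrier means, for both members, the height above the reactant at its lowest located minimum; all barriers here are electronic energies from one level, B3LYP-D3(BJ)/def2-SVP; no lower barrier is named where the two lie within 1.0 kcal/mol. The hydrogen member comes to a barrier of 29.5 kcal/mol in the gas phase, the fluoro member to one of 33.1 kcal/mol: the two lie 3.6 kcal/mol apart, and the hydrogen member has the lower barrier. The barriers in a conductor-like polarizable continuum model of acetonitrile are 28.5 kcal/mol for the hydrogen member and 32.4 kcal/mol for the fluoro member; between the two lies a gap of 3.9 kcal/mol, the hydrogen member being the lower. The hydrogen member's barrier moves by -1.0 kcal/mol from the gas phase to the conductor-like model of acetonitrile, the fluoro member's by -0.7 kcal/mol; the fluoro member's barrier less the hydrogen member's makes a gap of +3.6 kcal/mol before the change and of +3.9 kcal/mol after, a move of 0.3 kcal/mol. Across 424 counted pairs of 368 reactions in this class, by size, the median move is 1.0 kcal/mol for a barrier and 0.3 kcal/mol for a gap, and eight gaps of ten move by 0.5 kcal/mol or less; 82 of the pairs have a gap that is called in the gas phase: in the conductor-like model of acetonitrile the order is kept in 59 of these, turned round in none and too close to call in 23; this pair is among those counted. Where a further pair of the class comes in, take the gap in the gas phase as the estimate of the gap in the conductor-like model of acetonitrile, usually to within 0.5 kcal/mol; against a gap's 0.3 kcal/mol, a barrier's own median move is 1.0 kcal/mol: twice as much or more; these numbers are on the change of medium alone, not on how true the continuum model is. The gap of this pair moves by 0.3 kcal/mol, which lies within the 0.5 kcal/mol of eight in ten; and the order stands: the lower barrier is the hydrogen member's in the gas phase and in the conductor-like model of acetonitrile.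

How often such an estimate holds was counted on some computed cases of the class; for further cases it may hold less often.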